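Notes to self on what "the barrier" of this cycloaddition means. Start from the drawings. The ketene `CC[C:8](C)=[C:9]=O` carries an ethyl and a methyl group on C8, and C9 next to it bears the oxygen. The other partner, `[CH:6]1=[CH:4]C1`, is a three-membered ring whose double bond joins C4 and C6, each with one hydrogen. C8-C6 forms and C9-C4 forms, so a four-membered ring closes onto the three-membered one, giving `CC[C@@]1(C)C(=O)[C@@H]2C[C@@H]21`.

The forecaster reasoned that the small-ring alkene is unusually reactive and cheap to distort, so the barrier should lie under that of a ketene with an ordinary alkene. It thought the two alkyl groups on the ketene would push the barrier back up somewhat. For the reaction energy the forecaster argued that trading two double bonds for two new single bonds should release a lot of energy, and that only part of the alkene's ring energy would be carried into the bicyclic ketone.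

Convention before any number: barriers are counted from the separated molecules; unless something else is named they are given in electronic energy, in the gas phase, at ωB97M-V/def2-TZVP//B3LYP-D3(BJ)/def2-SVP. For the saddle point the calculation gives a barrier in electronic energy above the separated molecules at ωB97M-V/def2-TZVP//B3LYP-D3(BJ)/def2-SVP in the gas phase that comes to 19.6 kcal/mol. The blind forecast of 17.0 kcal/mol for the barrier in electronic energy above the separated molecules at ωB97M-V/def2-TZVP//B3LYP-D3(BJ)/def2-SVP in the gas phase lies 2.6 kcal/mol under the calculated value. Across the whole step there is a reaction energy of -57.0 kcal/mol in electronic energy between the separate, relaxed molecules of the two sides at ωB97M-V/def2-TZVP//B3LYP-D3(BJ)/def2-SVP in the gas phase. On that quantity, the blind forecast of -50.0 kcal/mol for the reaction energy in electronic energy between the separate, relaxed molecules of the two sides at ωB97M-V/def2-TZVP//B3LYP-D3(BJ)/def2-SVP in the gas phase lies 7.0 kcal/mol over the calculated value.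

Now the kind of energy, same saddle point throughout. As a start, going from electronic energy to electronic energy with zero-point energy at B3LYP-D3(BJ)/def2-SVP in the gas phase moves the barrier, counted from the separated molecules, by 1.0 kcal/mol, which counts as about the same. Next, going from electronic energy to enthalpy at B3LYP-D3(BJ)/def2-SVP in the gas phase moves the barrier, counted from the separated molecules, by 0.2 kcal/mol, which counts as about the same. With entropy included, going from electronic energy to free energy (harmonic, 1 atm) at B3LYP-D3(BJ)/def2-SVP in the gas phase raises the barrier, counted from the separated molecules, by 13.1 kcal/mol. The treatment of low modes after Grimme lets each vibration's entropy lie between that of a harmonic oscillator and that of a free rotor, closer to the rotor the softer the vibration, while zero-point energy and enthalpy stay harmonic. With that treatment and the other standard state I get a barrier in free energy (low modes after Grimme, 1 M) above the separated molecules at ωB97M-V/def2-TZVP//B3LYP-D3(BJ)/def2-SVP in the gas phase that comes to 31.0 kcal/mol.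

Finally the starting point of the count. The two partners form a complex, and from there the computed climb is a barrier in electronic energy above the complex of the two partners at ωB97M-V/def2-TZVP//B3LYP-D3(BJ)/def2-SVP in the gas phase that comes to 21.7 kcal/mol.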